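Groups at the reacting atoms, as drawn: `[CH3:1][OH:5].CC/[CH:9]=[N:3]/C>>[CH2:1]=[O:5].CC[CH2:9][NH:3]C`. On the left, `[CH3:1][OH:5]` is methanol: C1 carries three hydrogens, H1 among them, plus the oxygen O5, and O5 carries H5. `CC/[CH:9]=[N:3]/C` is the imine: C9 carries one hydrogen and an ethyl group and is double-bonded to N3, and N3 carries a methyl group. N3 is the one reacting atom that starts bare of hydrogen.

As drawn, from left to right, this step is an uncatalysed transfer of two hydrogens from an alcohol to an imine.

The two hydrogens in question are H1, on carbon, and H5, on oxygen. Two bonds to hydrogen break and two form. H1 has C1 as its neighbour on the left and C9 on the right: the H1-C1 bond breaks and the H1-C9 bond forms. H5 has O5 as its neighbour on the left and N3 on the right: the O5-H5 bond breaks and the H5-N3 bond forms. The two heavy-atom skeletons stay separate, and neither C1 nor O5 is bonded to C9 or N3 on either side of the arrow. The remaining two changes lie inside each molecule. C1-O5 rises to a double bond. C9-N3 drops to a single bond. The ethyl group on C9 and the methyl group on N3 appear unchanged on the right, and so do the two other hydrogens on C1 and the original hydrogen on C9.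

New on the right are `[CH2:1]=[O:5]`, formaldehyde, with C1 holding two hydrogens and a double bond to O5, and `CC[CH2:9][NH:3]C`, a secondary amine whose C9 holds two hydrogens and whose N3 holds the former H5.

Counted from the separated molecules; in this class two molecules meet at the saddle point; all at B3LYP-D3(BJ)/def2-SVP, geometries and harmonic frequencies too, as ideal gases at 298.15 K and 1 atm each. A Gibbs free energy of activation adds to the electronic barrier the changes in zero-point energy, thermal enthalpy and, times minus the temperature, entropy. A correction of +10.4 kcal/mol leads from 20.3 kcal/mol in electronic energy to 30.7 kcal/mol in free energy. Two molecules become one unit at the saddle point, so free motion turns into vibration: the entropy term alone comes to +12.6 kcal/mol. In the 76 reactions counted for this class the median correction is +10.6 kcal/mol, four in five from +10.0 kcal/mol to +12.3 kcal/mol; here it lies inside that range. A margin of 1.7 kcal/mol around the electronic barrier plus 10.6 kcal/mol took in at least four in five of these reactions: keep it for a further reaction. This reaction's own sum, 30.9 kcal/mol, misses the computed 30.7 kcal/mol by 0.2 kcal/mol: inside the margin. On the same geometries the more reliable ωB97M-V/def2-TZVP gives this step an electronic barrier of 30.3 kcal/mol.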